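The exam question: what barrier does the step `C[C:6]1=[CH:1][C:9](=O)[C@H:7]1C1CC1>>C/[C:6]([CH:1]=[C:9]=O)=[CH:7]\C1CC1` have at each of three levels of theory, and how far does the number differ from one level to the next?

Four bonds change, and no pair of atoms that is unbonded in the reactant becomes bonded. C9-C7 breaks. C9-C1 rises to a double bond, C6-C7 rises to a double bond, and C1-C6 drops to a single bond. In the reactant, C6, C1, C9 and C7 make up a four-membered ring: C9 carries the carbonyl oxygen, C6 the methyl group and C7 the cyclopropyl group. In the product these four carbons form an open chain, with C9 at its end, doubly bonded to both C1 and the oxygen. The cyclopropyl ring stands on both sides as drawn.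

The step drawn here, read from left to right, is an electrocyclic ring opening of a cyclobutenone to a vinylketene.

The saddle point and the minima on both sides were optimised at B3LYP-D3(BJ)/def2-SVP, and every other level is a single point on those geometries. Two such levels are at hand: B3LYP-D3(BJ)/6-31G(d) keeps the functional and has another basis set, while PBE0-D3(BJ)/def2-SVP keeps the basis set and has another functional. What does each of them do to the barrier, and how high is that barrier in each case?

The level is B3LYP-D3(BJ)/def2-SVP in the gas phase and the energies are given in electronic energy, unless something else is named; a barrier is counted from the reactant at its lowest located minimum.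

Take the other basis set to begin with: in electronic energy in the gas phase, the change from B3LYP-D3(BJ)/def2-SVP to B3LYP-D3(BJ)/6-31G(d)//B3LYP-D3(BJ)/def2-SVP moves the barrier, counted from the reactant at its lowest located minimum, by 0.4 kcal/mol, which counts as about the same. Turning to the other functional, in electronic energy in the gas phase, the change from B3LYP-D3(BJ)/def2-SVP to PBE0-D3(BJ)/def2-SVP//B3LYP-D3(BJ)/def2-SVP raises the barrier, counted from the reactant at its lowest located minimum, by 2.8 kcal/mol.

Now the barriers themselves, in the same order of levels: the barrier in electronic energy above the reactant at its lowest located minimum in the gas phase, always with the saddle point and the minima on both sides as optimised at B3LYP-D3(BJ)/def2-SVP, comes to 25.1 kcal/mol at B3LYP-D3(BJ)/def2-SVP, 25.6 kcal/mol at B3LYP-D3(BJ)/6-31G(d) and 27.9 kcal/mol at PBE0-D3(BJ)/def2-SVP.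

There remains the question of where the open chain stands against the ring. The step carries a -1.5 kcal/mol reaction energy in electronic energy between the separate, relaxed molecules of the two sides at B3LYP-D3(BJ)/def2-SVP in the gas phase. With the other basis set, the calculation puts a -0.3 kcal/mol reaction energy in electronic energy between the separate, relaxed molecules of the two sides at B3LYP-D3(BJ)/6-31G(d)//B3LYP-D3(BJ)/def2-SVP in the gas phase on the same step. With the other functional, the entry for the step is a 3.3 kcal/mol reaction energy in electronic energy between the separate, relaxed molecules of the two sides at PBE0-D3(BJ)/def2-SVP//B3LYP-D3(BJ)/def2-SVP in the gas phase.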